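The forecaster had the drawings, the list of bonds that change, the level and the medium, and it had no number from the calculation. It had no energy, no length and no saddle-point structure to go on. The step in front of it is this one: `CC1(C)C[C@H:8]2[C:9](=O)[O:3][C@@H:5]1[CH:1]=[CH:2]2>>O=[C:9]=[O:3].CC1(C)C[CH:8]=[CH:2][CH:1]=[CH:5]1`. The step drawn here, read from left to right, is a retro-Diels-Alder loss of carbon dioxide from the bicyclic adduct of a 2-pyrone and an alkene.

Read the left side the way a chemist reads any drawing. The molecule holds a six-membered carbon ring, and that ring includes a methylene carbon and, next to it, a carbon carrying two methyl groups. The ring double bond lies between C1 and C2. An ester group bridges the ring: its carbonyl carbon C9 sits on C8, and its single-bonded oxygen O3 sits on C5. The dimethyl carbon is joined to C5, and the methylene carbon is joined to C8. C5 and C8 each carry one hydrogen.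

Two bonds must break, C8-C9 and C5-O3, and the ester bridge leaves as carbon dioxide. The ring that stays becomes a diene. C8-C2 rises to a double bond, C1-C5 rises to a double bond and C2-C1 drops to a single bond, while O3-C9 rises to a double bond in the carbon dioxide. The methylene carbon and the dimethyl carbon keep their bonds as drawn.

From these structures the forecaster expected a barrier eased by two things: the great stability of the departing carbon dioxide and a weak, polar carbon-oxygen bond. It also expected the two methyl groups beside C5 to ease the bond breaking slightly. The forecaster reasoned that C5-O3 was the weaker of the two breaking bonds. It expected the allylic system next to C5 to help a partial positive charge there. C5-O3 should therefore stretch further at the transition state, and C8-C9 should stay the shorter of the two. The forecaster pictured the diene as largely formed at the transition state and the carbon dioxide as close to linear. The forecaster concluded that the transition state would be central.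

Now the calculation. Unless something else is named, barriers are counted from the minimum at the reactant end of the path and given in electronic energy, in the gas phase, at ωB97M-V/def2-TZVP//B3LYP-D3(BJ)/def2-SVP. A chemist planning this step wants the height of the climb before anything else. In the calculation, keeping the structures of the saddle point and of the minima on both sides as B3LYP-D3(BJ)/def2-SVP gave them, the barrier in electronic energy above the minimum at the reactant end of the path in the gas phase is 32.1 kcal/mol at B3LYP-D3(BJ)/def2-SVP, 29.5 kcal/mol at B3LYP-D3(BJ)/def2-TZVP, 39.0 kcal/mol at M06-2X/6-311+G(d,p), 35.8 kcal/mol at PBE0-D3(BJ)/def2-TZVP and 39.1 kcal/mol at ωB97M-V/def2-TZVP. The blind forecast of 30.0 kcal/mol for the barrier in electronic energy above the minimum at the reactant end of the path at ωB97M-V/def2-TZVP//B3LYP-D3(BJ)/def2-SVP in the gas phase was 9.1 kcal/mol too low. The gas phase is one setting among several. The barrier, counted from the reactant at its lowest located minimum, falls by 2.1 kcal/mol on the way from the gas phase into a conductor-like polarizable continuum model of acetonitrile, at B3LYP-D3(BJ)/def2-SVP, in electronic energy. The barrier, counted from the reactant at its lowest located minimum, falls by 1.1 kcal/mol on the way from the gas phase into a conductor-like polarizable continuum model of toluene, at B3LYP-D3(BJ)/def2-SVP, in electronic energy. The balance of the whole step comes to a reaction energy of -4.6 kcal/mol at ωB97M-V/def2-TZVP//B3LYP-D3(BJ)/def2-SVP in the gas phase, in electronic energy, between the minima at the two ends of the path.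

Next comes the motion over the top. The path runs in one stage, and the saddle point has a single imaginary frequency of 491i cm-1. Look at what the atoms do in that motion: C8-C9 makes up 66% of the stretching of the two breaking bonds in the imaginary mode, and C5-O3 makes up 34% of the stretching of the two breaking bonds in the imaginary mode.

Now the structure, one breaking bond at a time. The reactant holds C8-C9 at 1.53 Å at the reactant end of the path, and the saddle point holds C8-C9 at 1.78 Å at the transition state. The forecast of 2.05 Å for C8-C9 was 0.27 Å too long. On the oxygen side, the reactant holds C5-O3 at 1.45 Å at the reactant end of the path, and the saddle point holds C5-O3 at 2.22 Å at the transition state. The forecast of 2.20 Å for C5-O3 was 0.02 Å too short, which counts as a hit.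

In what comes next, by bond order is meant the Wiberg bond order in the IAO basis, by charge the IAO charge, at B3LYP-D3(BJ)/def2-SVP. The saddle point shows C8-C9 with a bond order of 0.59 at the transition state and C5-O3 with a bond order of 0.26. Around the ring the same structure carries C8-C2 with a bond order of 1.27, C1-C5 with a bond order of 1.44 and C2-C1 with a bond order of 1.44. By these bond orders, the diene is less fully formed than the forecaster pictured. The departing fragment carries O3-C9 with a bond order of 1.51. For the breaking bonds, C8-C9 has covered 37% of the way to its product bond order, and C5-O3 has covered 72% of the way to its product bond order. As for the sequence, along the path C8-C9 lags behind C5-O3. On average the two breaking bonds stand at 54% of their change in bond order at the transition state. The blind forecast that the transition state would be central holds: the transition state is central.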